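`CC(=O)c1ccc([C@H:7]([CH:3]=[CH2:8])[O:9][C:1]#[N:2])cc1`

The ring in which the bonds change in this case has six atoms, and read round it they are C7, O9, C1, N2, C8 and C3. The reaction as drawn is `CC(=O)c1ccc([C@H:7]([CH:3]=[CH2:8])[O:9][C:1]#[N:2])cc1>>CC(=O)c1ccc(/[CH:7]=[CH:3]\[CH2:8][N:2]=[C:1]=[O:9])cc1`. As drawn, from left to right, this step is a [3,3]-sigmatropic rearrangement of an allylic cyanate or thiocyanate to an isocyanate or isothiocyanate.

In the reactant `[CH2:8]=[CH:3][C@H:7]([O:9][C:1]#[N:2])c1ccc(C(C)=O)cc1`, C7 is a stereocentre: it carries a hydrogen, O9, the vinyl carbon C3 and a benzene ring with an acetyl group in the para position. O9 bears a cyano group, in which C1 is tied to N2 by a triple bond. C3 is joined to the terminal carbon C8 by a double bond. In the product `CC(=O)c1ccc(/[CH:7]=[CH:3]\[CH2:8][N:2]=[C:1]=[O:9])cc1`, the stereocentre at C7 is gone, and N2, C1 and O9 make up an isocyanate group. C8, a terminal alkene carbon in the reactant, is now a methylene carbon bearing N2.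

One bond forms, N2-C8, and one breaks, O9-C7. In the same step C1-O9 rises to a double bond, C7-C3 rises to a double bond, C3-C8 drops to a single bond, and N2-C1, triple in the reactant, is double in the product. What is open is the height of the climb, the place of the transition state on the way, and the timing of the two drawn bonds against each other.

What follows needs a convention. Unless something else is named, barriers are counted from the minimum at the reactant end of the path and given in electronic energy, in the gas phase, at B3LYP-D3(BJ)/def2-SVP. Bond orders are Wiberg bond orders in the IAO basis.

The bonds to read along the path are N2-C8 and O9-C7. The point at 3% of the stretch of the path in which the bonds change has an electronic energy at B3LYP-D3(BJ)/def2-SVP in the gas phase of 7.2 kcal/mol above the minimum at the reactant end of the path, with 2.86 Å for N2-C8 (bond order 0.02), 1.60 Å for O9-C7 (0.72).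

How high is the barrier? The calculation gives a 12.3 kcal/mol barrier at B3LYP-D3(BJ)/def2-SVP in the gas phase, in electronic energy, above the minimum at the reactant end of the path, next to an 18.1 kcal/mol barrier at ωB97M-V/def2-TZVP//B3LYP-D3(BJ)/def2-SVP in the gas phase, in electronic energy, above the minimum at the reactant end of the path.

Where does the transition state lie? The transition state lies at 30% of the stretch of the path in which the bonds change. Here the eye goes to N2 and C8, and to O9 and C7. The point at 30% of the stretch of the path in which the bonds change has an electronic energy at B3LYP-D3(BJ)/def2-SVP in the gas phase of 12.3 kcal/mol above the minimum at the reactant end of the path, with 2.57 Å for N2-C8 (bond order 0.13), 2.04 Å for O9-C7 (0.34). The path goes on beyond the point at 30% of that stretch: the energy there is still 44.6 kcal/mol above the minimum at the product end of the path. The step as a whole has a -32.3 kcal/mol reaction energy at B3LYP-D3(BJ)/def2-SVP in the gas phase, in electronic energy, between the minima at the two ends of the path.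

Do O9-C7 and N2-C8 change together, or one after the other? Along the path N2-C8 lags behind O9-C7. In numbers, O9-C7 reaches half of its change at 24% of the stretch of the path in which the bonds change, while N2-C8 reaches half of its change at 64% of that stretch. The path runs in one stage.

How far have the bond changes come at the transition state? Judged by how far the bond changes have come at the transition state, 36% on average (under 40% early, over 60% late), the transition state is early; the per cent of the stretch says where it lies on the way, which is another measure. On the same geometries the more reliable ωB97M-V/def2-TZVP gives this step a reaction energy of -26.3 kcal/mol.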